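In the diene `[CH2:4]=[CH:5][C:2](=[CH2:1])C` a methyl group sits on C2, next to the methylene end C1, while the other methylene end, C4, is joined to C5, which carries only hydrogen. In its partner `[CH2:8]=[C:7](C)[N+](=O)[O-]` C7 bears both a methyl group and the nitro group, and C8 is a plain methylene end. Two new bonds, C4-C7 and C1-C8, close a ring; C2-C1, C4-C5 and C7-C8 each drop to a single bond, and C5-C2 rises to a double bond. The reacting atoms form a ring of six atoms at the endo transition state, and the product is `CC1=CC[C@](C)([N+](=O)[O-])CC1`.

How high should the climb be? The forecaster reasoned that the nitro group makes one partner poor in electrons and that the methyl group makes the diene mildly rich in them. It reasoned that this pairing should ease the barrier against an unactivated pair. The forecaster thought that the two groups on C7 would add something back as the quaternary centre forms.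

How much energy should be set free? The forecaster expected a strongly exothermic step, since two pi bonds would be traded for two sigma bonds. It thought that the quaternary centre and the lost conjugation of the nitro group with the alkene would take a little away.

An energy is now needed, and a convention with it: what follows is electronic energy at ωB97M-V/def2-TZVP on geometries from B3LYP-D3(BJ)/def2-SVP in the gas phase wherever nothing else is named, with each barrier counted from the separated molecules. For this saddle point the calculation finds a barrier in electronic energy above the separated molecules at ωB97M-V/def2-TZVP//B3LYP-D3(BJ)/def2-SVP in the gas phase that comes to 16.6 kcal/mol. On the height of the climb, the blind forecast of 17.0 kcal/mol for the barrier in electronic energy above the separated molecules at ωB97M-V/def2-TZVP//B3LYP-D3(BJ)/def2-SVP in the gas phase lies 0.4 kcal/mol over the calculated value and counts as a hit.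

What does the product side give? The ring closure comes with a reaction energy in electronic energy between the separate, relaxed molecules of the two sides at ωB97M-V/def2-TZVP//B3LYP-D3(BJ)/def2-SVP in the gas phase that comes to -50.3 kcal/mol. The blind forecast of -38.0 kcal/mol for the reaction energy in electronic energy between the separate, relaxed molecules of the two sides at ωB97M-V/def2-TZVP//B3LYP-D3(BJ)/def2-SVP in the gas phase lies 12.3 kcal/mol over the calculated value.

From where else can the count start? The two partners form a complex on the way in, and from that zero the same saddle point has a barrier in electronic energy above the complex of the two partners at ωB97M-V/def2-TZVP//B3LYP-D3(BJ)/def2-SVP in the gas phase that comes to 18.8 kcal/mol.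

What do other levels make of the same geometries? Side by side, keeping the structures of the saddle point and of the minima on both sides as B3LYP-D3(BJ)/def2-SVP gave them, the barrier in electronic energy above the separated molecules in the gas phase is 8.8 kcal/mol at B3LYP-D3(BJ)/def2-SVP, 18.5 kcal/mol at B3LYP/6-31G(d), 13.1 kcal/mol at B3LYP-D3(BJ)/def2-TZVP, 15.4 kcal/mol at M06-2X/def2-TZVP and 16.6 kcal/mol at ωB97M-V/def2-TZVP. Taken singly, set against B3LYP-D3(BJ)/def2-SVP, B3LYP-D3(BJ)/def2-TZVP//B3LYP-D3(BJ)/def2-SVP raises the barrier, counted from the separated molecules, by 4.3 kcal/mol, both in electronic energy in the gas phase. Next, set against B3LYP-D3(BJ)/def2-SVP, M06-2X/def2-TZVP//B3LYP-D3(BJ)/def2-SVP raises the barrier, counted from the separated molecules, by 6.5 kcal/mol, both in electronic energy in the gas phase. Finally, set against B3LYP-D3(BJ)/def2-SVP, B3LYP/6-31G(d)//B3LYP-D3(BJ)/def2-SVP raises the barrier, counted from the separated molecules, by 9.6 kcal/mol, both in electronic energy in the gas phase.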